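The bonds to make and break can all be read from this reaction: `CC(=O)[CH2:6][C@H:1](c1ccccc1)[O:9][CH:3]=[O:5]>>CC(=O)/[CH:6]=[CH:1]/c1ccccc1.[O:9]=[CH:3][OH:5]`. H6-O5 has to be made, and H6-C6 and C1-O9 have to be broken. As drawn, from left to right, this step is an ester pyrolysis (syn elimination of an acid from a carboxylic or carbonic ester).

The reactant is a formate ester built on a four-carbon chain. The chain starts with a methyl group on a ketone carbonyl. Next along stands C6, a methylene carbon that carries H6 and a second hydrogen. The chain ends at C1, a stereocentre that carries a phenyl group, one hydrogen and the ester oxygen O9. O9 is joined to C3, the formyl carbon, and C3 carries one hydrogen and the carbonyl oxygen O5 through a double bond.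

Six atoms take part: H6, C6, C1, O9, C3 and O5. At the saddle point these reacting atoms form a ring of six atoms, with the ketone carbonyl s-cis to the forming C6-C1 double bond. H6 passes from C6 to O5, and C1-O9 breaks. Within the formate unit, C3-O5 drops to a single bond and O9-C3 rises to a double bond. C6-C1 rises to a double bond.

That new carbon-carbon double bond is drawn trans, and C6 now bears the acetyl group and one hydrogen, while C1 bears the phenyl group and one hydrogen. The stereocentre at C1 is gone. The second product is formic acid, in which O9 is the carbonyl oxygen and O5 the hydroxyl oxygen carrying H6.

Both barriers are electronic energies in the gas phase, counted from the reactant at its lowest located minimum, on geometries from B3LYP-D3(BJ)/def2-SVP. From M06-2X/def2-TZVP to ωB97M-V/def2-TZVP this step's barrier goes from 44.5 kcal/mol to 42.1 kcal/mol: by -2.4 kcal/mol. In its class, 151 steps computed alike, the same change comes to -2.5 kcal/mol in the median and to between -2.8 kcal/mol and -1.5 kcal/mol in eight of ten: this step lies inside that span. The barrier at M06-2X/def2-TZVP with the class's median added came within 1.0 kcal/mol of the barrier at ωB97M-V/def2-TZVP in eight of ten or more of these steps: allow for as much on a next step of the class. For this step the sum is 42.0 kcal/mol and the barrier at ωB97M-V/def2-TZVP 42.1 kcal/mol: 0.1 kcal/mol apart, within the allowance; without the median added the miss is 2.4 kcal/mol; this step is one of the 151 steps counted.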